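Look at two bonded carbons, each bearing a methoxy group, one with a hydroxyl group and the other with an amino group: `C[O:5][C@@H:1](O)[C@@H:4](N)[O:3]C>>C[O:5][C@@H:4](N)[C@@H:1](O)[O:3]C`. The bonds that change in this step: two carbon-oxygen bonds form and two carbon-oxygen bonds break; the members of its class, steps that start from one molecule, drawn from two public data sets and recomputed here, share this pattern. The class takes in which changing bonds share an atom and leaves out all else in a structure; in size the members go up to 9 non-hydrogen atoms.

What does the reactant hold? It is a chain of two carbons, C1 and C4, bonded to each other, and each of them carries one hydrogen and two groups joined through a heteroatom. On C1 you find the hydroxyl group and the methoxy group whose oxygen is O5. On C4 you find the amino group and the methoxy group whose oxygen is O3. O5 and O3 each also carry a methyl group, and neither carries a formal charge; the whole drawing is neutral. Where do the changes lie? All four bonds run between a carbon of the pair and a methoxy oxygen. C1-O5 breaks and C4-O3 breaks. C1-O3 forms and C4-O5 forms. Which atoms are involved at the saddle point? The reacting atoms C1, O3, C4 and O5 form a ring of four atoms there. What is new in the product? C1 now bears the methoxy group of O3 with its hydroxyl group, and C4 now bears the methoxy group of O5 with its amino group.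

In this class one molecule passes through the saddle point; its barriers here are measured from the minimum at the reactant end of the path, at B3LYP-D3(BJ)/def2-SVP, on that level's own geometries and harmonic frequencies, the gas ideal at 1 atm, 298.15 K. The Gibbs free energy of activation is the electronic barrier plus the changes in zero-point energy and thermal enthalpy, plus the entropy term, which is minus the temperature times the change in entropy. The electronic barrier of this step, 70.9 kcal/mol, becomes 66.0 kcal/mol in free energy: the correction amounts to -4.9 kcal/mol. -1.0 kcal/mol is the entropy term by itself: translation and nearly all rotation of the single molecule carry through to the saddle point unchanged. 127 of this class's steps give a median correction of -3.5 kcal/mol; their middle four fifths span -4.9 kcal/mol to -2.6 kcal/mol; the step told here lies at the lower end of that range. An estimate for a further step of the class: its electronic barrier with 3.5 kcal/mol taken off, give or take 1.4 kcal/mol; at least four counted steps in five bear that out. 70.9 kcal/mol less 3.5 kcal/mol leaves 67.4 kcal/mol; computed: 66.0 kcal/mol; the gap, 1.4 kcal/mol, lies inside the margin.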